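`N#Cc1cccc(/[CH:7]=[CH:2]/[CH2:1][B:9](Cl)Cl)c1>>N#Cc1cccc([C@H:7]([CH:2]=[CH2:1])[B:9](Cl)Cl)c1`

`C[Si](C)(C)/[CH:7]=[CH:2]/[CH2:1][B:9](Cl)Cl>>C[Si](C)(C)[C@H:7]([CH:2]=[CH2:1])[B:9](Cl)Cl`

The two reactions shown share their class: either one, taken from left to right as drawn, is a 1,3-borotropic shift of an allylboron compound.

The single change between the two structures is the group on C7: a 3-cyanophenyl group in the 3-cyanophenyl member, a trimethylsilyl group in the trimethylsilyl member. On the left-hand side of each reaction stands an allylboron compound: B9, carrying two chlorine atoms, is bonded to the methylene carbon C1, C1 is bonded to C2, and C2 is joined to C7 by a double bond. On the right-hand side stands the isomer in which B9, with its two chlorine atoms, is bonded to C7. In both reactions the right-hand side has the new bond B9-C7, and B9-C1 is gone. C2-C7 drops to a single bond and C1-C2 rises to a double bond. On the right-hand side C1 is a terminal methylene end and C7 is a stereocentre. The varied group sits on C7 on both sides, directly on an atom whose bonds change. In the 3-cyanophenyl member a ring carbon is the atom bonded to C7, and the cyano group stands further off, at the meta position of the ring. In the trimethylsilyl member silicon is bonded to C7, and its three methyl groups stand further off.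

The same structures, those optimised at B3LYP-D3(BJ)/def2-SVP, are used at both levels; lower means more negative or less positive, and a lower member is named only where the two differ by more than 1.0 kcal/mol; right-hand side less left-hand side, taken between the reactant and the product, each at its lowest located minimum: that is either member's reaction energy; what is compared throughout is the electronic reaction energy in the gas phase.

At B3LYP/def2-SVP, 8.7 kcal/mol is computed as the reaction energy of the 3-cyanophenyl member, -1.5 kcal/mol as that of the trimethylsilyl member, so that the trimethylsilyl member lies 10.2 kcal/mol lower.

The reaction energies at B3LYP-D3(BJ)/def2-SVP are 6.1 kcal/mol (the 3-cyanophenyl member) and -5.6 kcal/mol (the trimethylsilyl member), so that the trimethylsilyl member lies 11.7 kcal/mol lower.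

The difference, the trimethylsilyl member's reaction energy less the 3-cyanophenyl member's, is itself a reaction energy: that of a formal exchange, the trimethylsilyl member's reaction run forwards and the 3-cyanophenyl member's run backwards.

Between B3LYP/def2-SVP and B3LYP-D3(BJ)/def2-SVP the shifts in reaction energy are -2.6 kcal/mol for the 3-cyanophenyl member, -4.1 kcal/mol for the trimethylsilyl member; that takes the difference from -10.2 kcal/mol to -11.7 kcal/mol: a change of 1.5 kcal/mol.

Within the class (89 counted pairs from 90 reactions), 1.5 kcal/mol is the median size of a difference's change, 2.2 kcal/mol that of a reaction energy's shift; in eight pairs out of ten the change is 2.3 kcal/mol or less; a lower member is named at B3LYP/def2-SVP in 69 pairs; at B3LYP-D3(BJ)/def2-SVP that member stays lower in 67, gives way in none, and the call is too close in 2; this pair is part of that count.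

On a further pair from this class, estimate the difference at B3LYP-D3(BJ)/def2-SVP by the one at B3LYP/def2-SVP; eight times out of ten the two lie within 2.3 kcal/mol; the lower member stays the lower in 67 of 69 pairs that can be ranked; the 1.5 kcal/mol of a difference compares with 2.2 kcal/mol for a reaction energy on its own: larger, though not double; the counts compare one setting with the other and give no verdict on either level.

This pair's own difference changes by 1.5 kcal/mol between the two settings, within the rule's 2.3 kcal/mol; and the trimethylsilyl member keeps the lower reaction energy from B3LYP/def2-SVP to B3LYP-D3(BJ)/def2-SVP.

How often such an estimate holds was counted on some computed cases of the class; for further cases it may hold less often.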